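The groups around the reacting atoms can be read from the reaction as drawn, `C(Nc1ccc(c(c1)CCOc1cccc2[C@@H](NC[C:9]#[CH:7])CCc12)Cl)(=O)CO.[N-:4]=[N+:1]=[N:5]C1CCCCC1>>O(c1cccc2[C@@H](NC[c:9]3[n:4][n:1][n:5](C4CCCCC4)[cH:7]3)CCc12)CCc1c(ccc(NC(CO)=O)c1)Cl`. C7 is the terminal alkyne carbon and bears one hydrogen. C9 is bonded to C7 and carries a methylene group, which links it to the amine nitrogen of the substrate. That amine nitrogen sits on the five-membered ring of an indane unit. In the cyclohexyl azide, N5 bears the cyclohexyl ring, N1 is the central nitrogen and N4 is the terminal one. This is a cycloaddition of an azide to a terminal alkyne that gives the 1,4-triazole. The new bonds are C7-N5 and C9-N4, and the product holds a five-membered triazole ring. The alkyne bond C7-C9 and the azide bonds N5-N1 and N1-N4 join the reacting atoms in the reactants.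

The forecaster had the drawings, the changing bonds, the method and the questions, but no number. The forecaster reasoned that neither partner was activated. The forecaster argued that the barrier would come mainly from the cost of bending the azide and the alkyne. It expected a height like that of the parent reaction. The forecaster expected C9-N4 to be the shorter forming bond. It reasoned that the terminal end of the azide would bend away easily. The forecaster expected N5 to lag because it carried a secondary alkyl group. Both energies and geometries were computed with OrbMol v2, which is a neural network potential. The potential imitates ωB97M-V with def2-TZVPD. A small network trained on related steps at the potential's target DFT level corrected geometries and energies alike.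

What does the saddle point look like? C9-N4 in the transition structure, 2.18 Å, is longer than C7-N5, 2.12 Å. The blind guess of 2.23 Å for C7-N5 at the saddle lay 0.11 Å too long. The forecast of 2.08 Å for C9-N4 turned out 0.10 Å too short. For comparison, the computation shows C7-N5 of length 1.35 Å at the product end of the path and C9-N4 measuring 1.36 Å at the end of the path.

GFN2-xTB gave the Wiberg bond orders and the charges. The two new bonds appear in the optimised structure with a bond order of 0.26 for C7-N5 at the saddle and a bond order of 0.26 for C9-N4. The alkyne and azide bonds stand at a bond order of 2.59 for C7-C9, a bond order of 1.47 for N5-N1 and a bond order of 2.08 for N1-N4. Which partner gives electrons? Here the substrate has given up electron density at the transition state, and the cyclohexyl azide has taken up electron density at the saddle point.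

Turning to energies, the measure is gas-phase electronic energy, from the separate molecules. The computed climb comes out as a barrier of 16.6 kcal/mol. The blind forecast of 20.0 kcal/mol for the barrier proved 3.4 kcal/mol too high. The balance of the whole step is a -79.2 kcal/mol reaction energy, between the separated, relaxed molecules of both sides. One initial conformer lies behind the barrier.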